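In the labelled reaction `CC(=O)O/[CH:1]=[CH:3]/[O:4][CH2:9][CH:5]=[CH2:7]>>CC(=O)O[C@@H:1]([CH2:7][CH:5]=[CH2:9])[CH:3]=[O:4]`, C1 carries the acetate oxygen and one hydrogen, and its double-bond partner C3 carries one hydrogen and the ether oxygen O4. That ether oxygen joins the vinyl unit to an allyl group: O4 is bonded to the methylene carbon C9, C9 to C5, and C5 by a double bond to the terminal methylene carbon C7. The acetate group stands outside the labelled chain, and its bonds are the same on both sides of the arrow.

Counting along the chain gives six atoms in a row, C1, C3, O4, C9, C5 and C7, with a double bond at each end and the carbon-oxygen bond O4-C9 in the middle. The two ends of that chain, C1 and C7, are the carbons that meet in the product. Comparing the two sides of the arrow gives the bookkeeping: C1-C7 forms and O4-C9 breaks, so one carbon-carbon bond is gained for one carbon-oxygen bond lost.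

The product side shows an aldehyde: C3 keeps its hydrogen and now carries O4 as a carbonyl oxygen. C1 has become a saturated carbon holding the acetate oxygen, the aldehyde carbon C3, the allyl chain through C7, and one hydrogen, so it is a stereocentre, drawn with a single configuration. The allyl unit is attached by its other end: C9, once bonded to oxygen, is now the terminal methylene carbon of the double bond, and C7 is now bonded to C1. At the saddle point between the two minima, the reacting atoms form a ring of six atoms, a chair.

No structure was relaxed in a solvent: each number there rests on single points at the gas-phase geometries and is set against the gas phase; energies are electronic, at B3LYP-D3(BJ)/def2-SVP, the barrier counted from the minimum at the reactant end of the path; 0.5 kcal/mol or less counts as about the same. For this rearrangement of the chain, the calculation finds a barrier of 22.2 kcal/mol in the gas phase. The conductor-like model lowers the barrier by 0.4 kcal/mol in acetonitrile and lowers it by 0.2 kcal/mol in toluene: both count as about the same as in the gas phase. SMD lowers the barrier by 0.6 kcal/mol in acetonitrile and lowers it by 0.5 kcal/mol in toluene: the second counts as about the same as in the gas phase. Which of the two continuum models is used, the conductor-like one or SMD, moves the barrier by no more than 0.5 kcal/mol for either solvent. Charges are IAO charges. The labelled atoms are C1, C3 and O4 of the vinyl ether part and C9, C5 and C7 of the allyl group; at them C1-C7 forms, O4-C9 breaks, C3-O4 and C9-C5 each rise to a double bond, and C1-C3 and C5-C7 each drop to a single bond. Signs aside, the labelled atoms bear 0.21 e more charge at the transition state than at the reactant end of the path. Take 100 steps computed alike whose labelled atoms bear over 0.10 e more charge, signs aside, at the transition state: acetonitrile in the conductor-like model lowers the barrier in 64 of them, leaves it about the same in 20 and raises it in 16; this step is among the 20 with about the same barrier; in SMD acetonitrile lowers this step's barrier.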